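One bond has to be made in `COc1cccc([C:7]#[N+:3][CH-:5][C:8](C#N)=[CH2:9])c1>>COc1cccc([C:7]2=[N:3][CH:5]=[C:8](C#N)[CH2:9]2)c1`, namely C7-C9, and no bond has to break. As drawn, from left to right, this step is a 1,5-electrocyclisation of a C-vinyl nitrile ylide. The rest of the change is a redistribution of bond types along the chain that links the two carbons. As drawn, the triple bond C7-N3 becomes a double bond, C5-C8 rises to a double bond, and C8-C9 drops to a single bond, while C5-N3 is drawn single on both sides. The positive formal charge on N3 and the negative one on C5 are gone in the product. The product contains a five-membered ring. Its members are C7, N3, C5, C8 and C9. C7 carries the aryl ring with its methoxy group, C8 carries the cyano group, C5 bears one hydrogen, and C9 is a methylene end.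

Several questions are open. How long is the new bond at the saddle point? How far have the bonds of the chain moved there? Does charge build up on either of the two carbons that join? Where between the two ends does the transition state lie, how high is it, and where does the step end?

The optimised saddle point has a C7-C9 distance of 2.46 Å at the transition state, and the closed ring has a C7-C9 distance of 1.51 Å at the product end of the path. Charges are IAO charges and bond orders are Wiberg bond orders in the IAO basis, at B3LYP-D3(BJ)/def2-SVP. The new bond shows a C7-C9 bond order of 0.33 at the transition state, and C7-C9 stands at 24% of its change in bond order. Around the nitrogen, the same structure has a C7-N3 bond order of 1.87 and a C5-N3 bond order of 1.41. The carbon part of the chain has a C5-C8 bond order of 1.27 and a C8-C9 bond order of 1.50. This is an early transition state, and the path has a single stage.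

Now the two carbons that join. C7 has a charge of -0.02 e on C7 at the reactant end of the path and a charge of 0.05 e on C7 at the transition state. C9 shows a charge of -0.29 e on C9 at the reactant end of the path and a charge of -0.31 e on C9 at the transition state.

The energies remain. For these, unless the sentence names something else, read every energy as electronic energy at PBE0-D3(BJ)/def2-SVP on geometries from B3LYP-D3(BJ)/def2-SVP in the gas phase and every barrier as measured from the minimum at the reactant end of the path. The step has a 10.1 kcal/mol barrier in electronic energy above the minimum at the reactant end of the path at PBE0-D3(BJ)/def2-SVP//B3LYP-D3(BJ)/def2-SVP in the gas phase. The path ends with a -53.2 kcal/mol reaction energy in electronic energy between the minima at the two ends of the path at PBE0-D3(BJ)/def2-SVP//B3LYP-D3(BJ)/def2-SVP in the gas phase.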